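The forecaster began with a narrow view of this case. It had the two sides of the reaction, the list of bonds that change, the level, the medium and the question asked. It could see which atoms are joined to which, and it could see no length, no bond order and no energy from the calculation.

As drawn, from left to right, this step is a retro-hetero-Diels-Alder loss of carbon dioxide from a 3,6-dihydro-2-pyranone to a diene.

The reactant `O=[C:6]1[CH2:8][CH:9]=[CH:4][C@H:5](C2CCC2)[O:7]1` is, as drawn, a six-membered ring of C6, C8, C9, C4, C5 and O7. C6 carries the carbonyl oxygen outside the ring, C8 is a methylene carbon, C9 and C4 share the ring double bond, and C5 bears the cyclobutyl group. Two bonds break, C8-C6 and C5-O7. O7-C6 rises to a double bond, C9-C4 drops to a single bond, and C8-C9 and C4-C5 each rise to a double bond. The fragments are `O=C=O` and the diene `C=C/C=C\C1CCC1`.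

From these structures the forecaster reasoned that C5-O7 and C8-C6 would stretch through one cyclic transition state. It reasoned that the cost of the barrier would lie in stretching two sigma bonds at once. The forecaster expected the alkyl group on C5 to reduce that cost only in part. The two bonds were expected to stretch unequally. The forecaster judged C5-O7 to be the weaker and more polar bond and expected the cyclobutyl group to support partial positive character at C5. The forecaster pictured both bonds beyond bonding distance and short of full separation, with C8-C6 the longer of the two. Both bonds were expected to be partly broken and the diene conjugation only partly developed, so the transition state should sit in the middle of the path.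

The calculation can now speak to each of these items, beginning with the carbon-carbon bond. The path begins with C8-C6 at 1.52 Å at the reactant end of the path and reaches C8-C6 at 1.78 Å at the transition state. The forecast of 2.25 Å for C8-C6 is 0.47 Å longer than the calculated value.

The carbon-oxygen bond comes next, with C5-O7 at 1.44 Å at the reactant end of the path at the start of the path and C5-O7 at 2.25 Å at the transition state in the optimised structure. The forecast of 2.10 Å for C5-O7 is 0.15 Å shorter than the calculated value and counts as a hit. The guess that C8-C6 would be the longer breaking bond does not hold, since C5-O7 is the longer at the transition state.

How much bonding remains in these stretched bonds? In what comes next, by bond order is meant the Wiberg bond order in the IAO basis, by charge the IAO charge, at B3LYP-D3(BJ)/def2-SVP. The two breaking bonds stand at a C8-C6 bond order of 0.60 at the transition state and a C5-O7 bond order of 0.23. Around the rest of the ring, the same structure has a C8-C9 bond order of 1.30, a C4-C5 bond order of 1.43 and an O7-C6 bond order of 1.53. The ring's drawn double bond carries a C9-C4 bond order of 1.45.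

C8-C6 has covered 38% of the way to its product bond order, and C5-O7 has covered 74% of the way to its product bond order. The two breaking bonds have made 56% of their change in bond order on average, and the blind forecast that the transition state would be central holds: the saddle point is central. Along the reaction coordinate, the path runs in one stage. The optimised saddle point has a single imaginary frequency of 527i cm-1, and of the stretching of the two breaking bonds in the imaginary mode, C8-C6 makes up 68%.

The energy of the step remains to be examined. For these values, energies are given in free energy (harmonic, 1 M) at ωB97M-V/def2-TZVP//B3LYP-D3(BJ)/def2-SVP in the gas phase, unless something else is named, and a barrier is counted from the minimum at the reactant end of the path. Between the ring and its two fragments the calculation places a reaction energy of -2.9 kcal/mol in free energy (harmonic, 1 M) between the minima at the two ends of the path at ωB97M-V/def2-TZVP//B3LYP-D3(BJ)/def2-SVP in the gas phase. For the step itself it finds a barrier in free energy (harmonic, 1 M) above the minimum at the reactant end of the path at ωB97M-V/def2-TZVP//B3LYP-D3(BJ)/def2-SVP in the gas phase that comes to 46.3 kcal/mol. The blind forecast of 36.0 kcal/mol for the barrier in free energy (harmonic, 1 M) above the minimum at the reactant end of the path at ωB97M-V/def2-TZVP//B3LYP-D3(BJ)/def2-SVP in the gas phase lies 10.3 kcal/mol under the calculated value.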